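The reaction as drawn is `COC(=O)[C:7]#[N+:1][N-:6]C.CC(=O)OC[C:4]#[C:2]C>>COC(=O)[c:7]1[n:1][n:6](C)[c:4](COC(C)=O)[c:2]1C`. What do the drawn structures put on and next to the reacting atoms? On the left, C7 carries the methyl ester group, N1 stands between C7 and N6 with the formal positive charge, and N6 carries a methyl group and the formal negative charge. Also on the left, a triple bond joins C2, which carries a methyl group, to C4, which carries an acetoxymethyl group.

The step drawn here, read from left to right, is a 1,3-dipolar cycloaddition of a nitrile imine to an alkyne.

Two bonds form: C7-C2 and N6-C4. At the saddle point the reacting atoms form a ring of five atoms. That saddle point and the minima on both sides were optimised at B3LYP-D3(BJ)/def2-SVP; PBE0-D3(BJ)/def2-SVP and ωB97X-D/6-311+G(d,p) are single points on those structures. A sceptic has two things to ask before trusting any barrier. How much does the number depend on the level, and how high is the barrier at each one?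

Unless something else is named, an energy here is an electronic energy at B3LYP-D3(BJ)/def2-SVP in the gas phase and a barrier is counted from the separated molecules. Begin with the differences, each counted from the geometry's own level. What does a change to PBE0-D3(BJ)/def2-SVP do? In electronic energy in the gas phase, the change from B3LYP-D3(BJ)/def2-SVP to PBE0-D3(BJ)/def2-SVP//B3LYP-D3(BJ)/def2-SVP moves the barrier, counted from the separated molecules, by 0.2 kcal/mol: the two values count as about the same. And what does a change to ωB97X-D/6-311+G(d,p) do? In electronic energy in the gas phase, the change from B3LYP-D3(BJ)/def2-SVP to ωB97X-D/6-311+G(d,p)//B3LYP-D3(BJ)/def2-SVP raises the barrier, counted from the separated molecules, by 4.6 kcal/mol.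

With the differences known, what are the barriers themselves? One set of structures, the saddle point and the minima on both sides as optimised at B3LYP-D3(BJ)/def2-SVP, gives a barrier in electronic energy above the separated molecules in the gas phase of 3.8 kcal/mol at B3LYP-D3(BJ)/def2-SVP, 4.0 kcal/mol at PBE0-D3(BJ)/def2-SVP and 8.4 kcal/mol at ωB97X-D/6-311+G(d,p).

A barrier leaves the other end of the step open. What lies between the two sides of the reaction as drawn? The calculation finds a -115.6 kcal/mol reaction energy in electronic energy between the separate, relaxed molecules of the two sides at B3LYP-D3(BJ)/def2-SVP in the gas phase. Next comes a -126.0 kcal/mol reaction energy in electronic energy between the separate, relaxed molecules of the two sides at PBE0-D3(BJ)/def2-SVP//B3LYP-D3(BJ)/def2-SVP in the gas phase. Last comes a -116.8 kcal/mol reaction energy in electronic energy between the separate, relaxed molecules of the two sides at ωB97X-D/6-311+G(d,p)//B3LYP-D3(BJ)/def2-SVP in the gas phase.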